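The drawn structures are these: `c1n(C[CH:7]=[CH2:5])ccc1N1C(O[C@@H](COC)C1)=O.[C:8](#[N+:3][O-:6])c1ccc(F)cc1>>C1(O[C@H](CN1c1ccn(c1)C[C@@H:7]1[O:6][N:3]=[C:8](c2ccc(cc2)F)[CH2:5]1)COC)=O`. On the left, the substrate carries an allyl group on its pyrrole nitrogen, with C5 as the terminal methylene carbon of the alkene and C7 as its internal carbon. The substrate also bears a cyclic carbamate with a methoxymethyl arm, and that part of the molecule has none of the bonds that change. Its partner, the fluorophenyl nitrile oxide, has C8 attached to the aryl ring and joined through N3 to O6. On the right, C5-C8 and C7-O6 are new bonds, C5-C7 becomes single, and the C8-N3 triple bond becomes double. The product carries a new five-membered ring with a nitrogen and an oxygen side by side.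

Read left to right, the step is a cycloaddition of a nitrile oxide to a terminal alkene.

The forecaster had the drawings, the bonds that change, the method and what was asked, but no number. It reasoned that the alkene was unactivated. The forecaster thought that the pyrrolylmethyl substituent would offer little electronic help. It judged that the fluorophenyl group would have a small effect on the dipole. The forecaster reasoned that carbon-carbon bond formation would run ahead of carbon-oxygen bond formation. It expected both contacts to be long at the saddle point, with C7-O6 the longer of the two. The forecaster thought that bending the linear dipole would carry much of the energetic cost. It also reasoned that the two partners should be bound to each other beforehand, with the aryl nitrile oxide stacked on the pyrrole or lying near the oxazolidinone carbonyl. The forecaster concluded that this attraction would be lost when the dipole moved to the remote alkene, and that this loss would raise the barrier.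

OrbMol v2 (a neural network potential) supplied both energies and geometries. The potential imitates ωB97M-V with def2-TZVPD. Geometries and energies both include a correction from a small network trained on related steps at the potential's target DFT level. The scale is gas-phase electronic energy, from the two partners' complex.

The height of the climb is the next question, and this step carries an 18.0 kcal/mol barrier. The blind guess of 16.0 kcal/mol for the barrier proved 2.0 kcal/mol too low. The overall change in energy is given by an energy change of -46.2 kcal/mol, between the minima at either end. The barrier starts from a single arrangement and conformer of the partners, and a lower one may exist.

The structure of the saddle point comes next, and how far each bond has changed needs a measure. Wiberg bond orders and charges were computed with GFN2-xTB. The two new bonds have a C5-C8 bond order of 0.26 in the transition state and a C7-O6 bond order of 0.17. Within the alkene and the nitrile oxide unit, the computation shows a C5-C7 bond order of 1.71, a C8-N3 bond order of 2.05 and an N3-O6 bond order of 1.38. Charge has moved between the partners as well: the substrate has given up electron density at the transition state, and the fluorophenyl nitrile oxide has taken up electron density at the saddle point.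

Distances remain. The product structure has C5-C8 measuring 1.51 Å at the path's end and C7-O6 measuring 1.44 Å at the end of the path. For the carbon-carbon contact, the computed saddle point shows C5-C8 measuring 2.17 Å in the transition state. The forecast of 2.25 Å for C5-C8 came out 0.08 Å too long. The carbon-oxygen contact in the same structure appears with C7-O6 of length 2.31 Å at the saddle point. The forecast of 2.40 Å for C7-O6 turned out 0.09 Å too long.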